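The bonds to be made and broken in `C/[CH:1]=[CH:8]\[CH2:9][O:3]/[CH:5]=[CH:2]/C1OCCO1>>C[C@@H:1]([CH:8]=[CH2:9])[C@@H:2](C1OCCO1)[CH:5]=[O:3]` are two: C2-C1 forms and O3-C9 breaks. The reactant is an allyl vinyl ether, and the step is its Claisen rearrangement. Start at the methyl end of the structure. C1 carries the methyl group and is double-bonded to C8. C8 is joined to the methylene carbon C9, and C9 is bonded to the ether oxygen O3. O3 is bonded to C5, and C5 is double-bonded to C2, which carries the dioxolane ring. As drawn, the methyl group and C9 stand cis on C1 and C8, and O3 and the dioxolane ring stand trans on C5 and C2.

The chain C1, C8, C9, O3, C5, C2 holds six atoms, and the new bond C2-C1 joins its two ends. In the same step C5-O3 rises to a double bond and C9-C8 rises to a double bond, while C2-C5 drops to a single bond and C8-C1 drops to a single bond. O3 thus ends as the carbonyl oxygen of an aldehyde at C5, and C9 ends as the methylene end of a vinyl group on C1. The product is open-chain apart from the dioxolane ring: with O3-C9 broken, the allyl part and the aldehyde part are linked through C2-C1 alone. C1 and C2, alkene carbons in the reactant, are neighbouring stereocentres in the product, each drawn with a defined configuration. The methyl group and the dioxolane ring come through the step with their own bonds unchanged. At the saddle point the reacting atoms form a ring of six atoms, and its shape is a boat.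

Each number in a solvent rests on single points at the gas-phase geometries, in electronic energy at B3LYP-D3(BJ)/def2-SVP, and is set against the gas phase; the barrier is counted from the minimum at the reactant end of the path; up to 0.5 kcal/mol counts as about the same. The calculation gives a barrier of 30.7 kcal/mol in the gas phase. In acetonitrile the conductor-like model lowers the barrier by 1.1 kcal/mol and SMD lowers it by 0.4 kcal/mol: the second counts as about the same as in the gas phase. In toluene the conductor-like model lowers the barrier by 0.6 kcal/mol and SMD leaves it unchanged to the tenth of a kcal/mol: the second counts as about the same as in the gas phase. In the conductor-like model the barrier comes out about the same in acetonitrile and in toluene: 0.5 kcal/mol apart. By charge is meant the IAO charge. The labelled atoms as drawn are C1, C8, C9, O3, C5 and C2, at which C2-C1 forms, O3-C9 breaks, C5-O3 and C9-C8 rise to double bonds, and C2-C5 and C8-C1 drop to single bonds. The labelled atoms bear 0.16 e more charge, whatever its sign, at the transition state than at the reactant end of the path. Of every 100 of the 2,962 steps computed alike whose labelled atoms bear over 0.10 e more charge, signs aside, at the transition state, acetonitrile in the conductor-like model lowers the barrier in 71, leaves it about the same in 20 and raises it in 9: this step is one of the 71 with the lower barrier; in SMD acetonitrile leaves this step's barrier about the same.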